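How far apart do the barriers of this step lie in two kinds of calculation, where does the step stand among its class, and what is to be allowed for on a next step of that class? In `[H]/N=[CH:3]/[O:8][C:6](=C)C>>C=[CH:6]C.N=[C:3]=[O:8]`, C3 carries H3, a doubly bonded nitrogen with its own hydrogen, and O8, and O8 links C3 to C6, which carries a methyl group and a doubly bonded methylene end. The steps classed with this one are steps that start from one molecule, taken from two public data sets and computed anew; they share one pattern of bonds with it: a carbon-hydrogen bond forms, a carbon-hydrogen bond breaks, a carbon-oxygen bond breaks and a carbon-oxygen single bond becomes a double bond. The class takes in which changing bonds share an atom and leaves out all else in a structure; in size the members go up to 9 non-hydrogen atoms. The single reactant is the isopropenyl ester of formimidic acid, an open chain of six non-hydrogen atoms. The products are two molecules, propene and isocyanic acid. H3 leaves C3 and arrives at C6: the C3-H3 bond breaks and the C6-H3 bond forms. The C6-O8 bond breaks as well, which cuts the chain in two, and the C3-O8 bond rises to a double bond. At the saddle point C3, H3, C6 and O8 form a ring of four atoms. New in the products: C3 stands between the nitrogen and O8 with a double bond to each and no hydrogen left on it, and C6 bears the former H3 where O8 stood. Geometries from B3LYP-D3(BJ)/def2-SVP; on them electronic energies in the gas phase, barriers from the minimum at the reactant end of the path. This step's barrier is 81.6 kcal/mol at B3LYP-D3(BJ)/def2-SVP and 85.2 kcal/mol at ωB97M-V/def2-TZVP: it moves by +3.6 kcal/mol. For that change the class's median is +2.5 kcal/mol over 64 steps computed alike; eight of ten lie between +1.3 kcal/mol and +4.9 kcal/mol; this step lies inside that span. A next step of this class computed alike: its barrier at B3LYP-D3(BJ)/def2-SVP plus the class's median, give or take 2.4 kcal/mol, is what to expect at ωB97M-V/def2-TZVP: it held in eight of ten or more of these steps. With nothing added this step's barriers at B3LYP-D3(BJ)/def2-SVP and at ωB97M-V/def2-TZVP lie 3.6 kcal/mol apart; with the median added the sum reads 84.1 kcal/mol and misses by 1.1 kcal/mol: within the allowance. This step is itself among the 64 steps counted.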